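Let us start with the drawings, and you can follow the labels as I go. The two partners are `C/[CH:2]=[CH:5]/C` and `[H]/N=[C:9](/C)[NH2:7]`, and the product is `[H]/N=[C:9](/C)[C@@H:5](C)[C@H:2](C)[NH2:7]`. In the second partner C9 carries the amino nitrogen N7. In the product N7 sits on C2, and C9 sits on C5. So two new bonds form, C9-C5 and N7-C2, and one bond, C9-N7, breaks. C2-C5 drops to a single bond. How many reacting atoms is that? Four, and at the transition state they form a ring of four atoms. Now the question that opens the way to an estimate: which other reactions change the same bonds?

What makes these reactions one class: C9-C5 and N7-C2 form, C9-N7 breaks, and C2-C5 changes its bond order; two reactant molecules; the RGD1 data set, computed anew at B3LYP-D3(BJ)/def2-SVP. Nothing else is shared by rule. The numbers of the class are counted over 47 of the reactions of this class from the RGD1 data set that we have computed anew, each with a path of our own that joins its two ends.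

Before you hear an energy, you need the convention: the level is ωB97M-V/def2-TZVP//B3LYP-D3(BJ)/def2-SVP in the gas phase and the energies are given in electronic energy, unless something else is named; a barrier is counted from the complex of the two partners. What does the collection offer as an anchor? It offers a median barrier of the class of 56.5 kcal/mol in electronic energy above the complex of the two partners. Toward the easy end of the spread you find a 10th-percentile barrier of the class of 45.6 kcal/mol.

How good is such a number for our own pair of molecules? Here the answer comes in one clause: the class card's estimate of 56.4 kcal/mol for the barrier in electronic energy above the complex of the two partners at ωB97M-V/def2-TZVP//B3LYP-D3(BJ)/def2-SVP in the gas phase, made without this reaction, came out 9.8 kcal/mol too low. What is the usual quality of this way of estimating? The count over the collection is a mean absolute error of 7.3 kcal/mol for the card's own estimate of the barrier in electronic energy (the median of the other members), each member left out in turn.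

Now turn to this reaction itself. How high is its climb? For the four-atom ring the calculation finds a 66.2 kcal/mol barrier in electronic energy above the complex of the two partners at ωB97M-V/def2-TZVP//B3LYP-D3(BJ)/def2-SVP in the gas phase. And what lies at the other end of the path? There you meet a reaction energy of -6.9 kcal/mol in electronic energy between the minima at the two ends of the path at ωB97M-V/def2-TZVP//B3LYP-D3(BJ)/def2-SVP in the gas phase.

The lengths come at the end. What does the collection say about the nitrogen that changes its place? Its transition states show a median N7-C2 length of 2.02 Å at the transition states of the class and a median C9-N7 length of 1.54 Å. Can you estimate the geometry of our saddle point in the same way as the barrier? Take the carbon-carbon contact: the class card's estimate of 1.78 Å for C9-C5 at the transition state, made without this reaction, came out 0.26 Å too short. For the new bond to nitrogen, the class card's estimate of 2.02 Å for N7-C2 at the transition state, made without this reaction, came out 0.20 Å too long. For the bond that is given up, the class card's estimate of 1.54 Å for C9-N7 at the transition state, made without this reaction, came out 0.02 Å too short. The optimised saddle point itself has 2.04 Å for C9-C5 and 1.82 Å for N7-C2 and 1.56 Å for C9-N7 at the transition state. Where on the path does it stand? One note on words: bond orders are Wiberg bond orders in the IAO basis, at B3LYP-D3(BJ)/def2-SVP. By that measure the transition state is central. How far has the departing bond come, set against the two new ones? You find that at the transition state, C9-N7 is less advanced than C9-C5, and N7-C2 is further along than C9-N7 at the transition state.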